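Let us begin with what you can read off the drawing alone. Here is the step as drawn, with labels on the reacting atoms: `C[C:7](=[O:3])[C:8](C)(O)[C:5](C)=O>>C/[C:7]([O:3][C:5](C)=O)=[C:8](\C)O`. Start on the left. C8 has four single bonds: to a methyl group, to a hydroxyl group, to C7 and to C5. C7 and C5 are both carbonyl carbons, and each bears a methyl group of its own. The oxygen on C7 is O3, while the oxygen on C5 carries no label. So C8 sits between two acetyl groups, and the chain you should keep in mind runs O3, C7, C8, C5.

Now the right side. C5 stands on O3, and C7 and C8 are joined by a double bond. C7 keeps its methyl group and carries O3. C8 keeps its methyl group and its hydroxyl group, so the right side is an enol with an acetyl group on its other oxygen.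

Which bonds change, then? C5-O3 forms and C8-C5 breaks. C8-C7 rises to a double bond and C7-O3 drops to a single bond. At the transition state the reacting atoms C5, C8, C7 and O3 form a ring of four atoms.

What would you say from the structures alone? The forecaster reasoned that the lone pair on O3 would add to the carbonyl carbon C5 first. It reasoned that this addition would build a tetrahedral carbon at C5. The forecaster expected C8-C5 to cleave only once that contact was substantial. The forecaster expected the forming bond to lead and the breaking bond to lag, and it concluded that the transition state would sit late on the path. It expected the energy profile to run in two stages, with addition at C5 coming ahead of the carbon-carbon cleavage. The forecaster judged an uncatalysed path through that ring to be costly, and it guessed a figure for the barrier on those grounds.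

Now let the atoms move. You need two conventions for what comes next. The level is B3LYP-D3(BJ)/def2-SVP in the gas phase and the energies are given in electronic energy, unless something else is named; a barrier is counted from the minimum at the reactant end of the path. By bond order is meant the Wiberg bond order in the IAO basis, by charge the IAO charge.

Put your eye on the two bonds that carry the shift, the contact between O3 and C5 and the link between C8 and C5. In the calculation, at 2% of the stretch of the path in which the bonds change the electronic energy at B3LYP-D3(BJ)/def2-SVP in the gas phase is 22.2 kcal/mol above the minimum at the reactant end of the path, with C5-O3 at 2.23 Å (bond order 0.06), C8-C5 at 1.64 Å (0.86).

Next, go up to the top of the climb and ask two things of it: where it lies and how high it is. Where does it lie? The transition state comes at 54% of the stretch of the path in which the bonds change. The blind forecast that the transition state would be late does not hold: judged by how far the bond changes have come, the transition state is central.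

And how high is it? The climb comes out as a 54.2 kcal/mol barrier in electronic energy above the minimum at the reactant end of the path at B3LYP-D3(BJ)/def2-SVP in the gas phase. Beside it stands a 56.9 kcal/mol barrier in electronic energy above the minimum at the reactant end of the path at ωB97M-V/def2-TZVP//B3LYP-D3(BJ)/def2-SVP in the gas phase. On the height: the blind forecast of 42.0 kcal/mol for the barrier in electronic energy above the minimum at the reactant end of the path at B3LYP-D3(BJ)/def2-SVP in the gas phase was 12.2 kcal/mol too low.

Now ask the question that concerns the mechanism: do the two bonds change together or one after the other? C5-O3 is half changed at 51% of the stretch of the path in which the bonds change, and C8-C5 is half changed at 50% of that stretch. The blind forecast that C5-O3 would change before C8-C5 along the path stays open: the calculation does not settle it.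

What shape does the whole profile have? As for the form of the path, the forecast that the path would run in two stages does not hold: the path runs in one stage.

Now go past the transition state and look at the same two bonds once more. Here at 97% of the stretch of the path in which the bonds change the electronic energy at B3LYP-D3(BJ)/def2-SVP in the gas phase is 30.6 kcal/mol above the minimum at the reactant end of the path, with C5-O3 at 1.40 Å (bond order 0.95), C8-C5 at 2.49 Å (0.04). Mind you, the point at 97% of that stretch is not the path's end: its energy stands 24.6 kcal/mol above the minimum at the product end of the path. The calculation gives a 6.0 kcal/mol reaction energy in electronic energy between the minima at the two ends of the path at B3LYP-D3(BJ)/def2-SVP in the gas phase.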